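`O=[C:9]=[CH:4]Cl.C1COC(C[CH:6]=[O:1])O1`

Which groups sit on the atoms that react? One partner is a ketene: C9 carries a terminal oxygen and is doubly bonded to C4, and C4 carries one chlorine and one hydrogen. The other partner is an aldehyde: C6 is doubly bonded to O1 and carries one hydrogen. C6 also carries a methylene group, and that methylene group is bonded to an acetal carbon. That carbon belongs to a five-membered ring with two oxygens.

What is drawn for the step? The reaction is `O=[C:9]=[CH:4]Cl.C1COC(C[CH:6]=[O:1])O1>>O=[C:9]1[C@@H:4](Cl)[C@H:6](CC2OCCO2)[O:1]1`.

Which atoms become bonded? C4-C6 forms, and C9-O1 forms, so two bonds form in this one step. Both drawn double bonds between labelled atoms change as well: C4-C9 drops to a single bond, and C6-O1 drops to a single bond.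

How does each labelled atom count its neighbours? C4 starts with three, namely C9, the chlorine and the hydrogen, and gains C6 as a fourth. C6 starts with three, namely O1, the hydrogen and the methylene group, and gains C4 as a fourth. C9 starts with two, its terminal oxygen and C4, and gains O1 as a third. O1 starts with C6 alone and gains C9 as a second.

What does the product look like? Its new ring holds four atoms: C9, C4, C6 and O1. It is a four-membered lactone with the carbonyl group at C9. The chlorine stands on C4, next to the carbonyl carbon, and the chain with the acetal ring stands on C6, next to O1. As drawn, C4 and C6 are both stereocentres, each with one hydrogen.

No structure was relaxed in a solvent: each number there rests on single points at the gas-phase geometries and is set against the gas phase; energies are electronic, at B3LYP-D3(BJ)/def2-SVP, the barrier counted from the complex of the two partners; 0.5 kcal/mol or less counts as about the same. The calculation gives this step a barrier of 19.4 kcal/mol in the gas phase. The chlorine stays on C4 from the ketene through to the lactone. The conductor-like model lowers the barrier by 2.0 kcal/mol in acetonitrile and lowers it by 1.0 kcal/mol in toluene. SMD lowers the barrier by 2.9 kcal/mol in acetonitrile and lowers it by 1.6 kcal/mol in toluene. The oxygen on C9 stays a carbonyl oxygen in the product. Between the conductor-like model and SMD the barrier differs most for acetonitrile: by 0.9 kcal/mol, SMD's being the lower.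

The charges are IAO charges. The labelled atoms are, as drawn, C9 and C4 of the ketene and C6 and O1 of the aldehyde: at them C4-C6 and C9-O1 form, C4-C9 drops to a single bond, and C6-O1 drops to a single bond. Signs aside, the labelled atoms bear 0.11 e less charge at the transition state than at the reactant end of the path. Of every 100 steps computed alike whose labelled atoms bear over 0.10 e less charge, signs aside, at the transition state, acetonitrile in the conductor-like model lowers the barrier in 31, leaves it about the same in 37 and raises it in 32: this step is one of the 31 with the lower barrier; in SMD acetonitrile lowers this step's barrier.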